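Let us put the step on the board: `C[Si](C)(C)Oc1cc[c:9]2c(c1)[c:8]([C:3](=[O:1])[O-:10])[n:2][o:6]2>>C[Si](C)(C)Oc1cc[c:9]([O-:6])c([C:8]#[N:2])c1.[C:3](=[O:1])=[O:10]`. We begin with the neighbours of the reacting atoms. C8 carries the carboxylate group, with C3 as its carbon and the formal negative charge on O10. C8 is also bonded to N2, N2 to O6, and O6 to C9 of the benzene ring. The drawn reactant has a five-membered ring fused to that benzene ring. A trimethylsilyloxy group stands para to C9.

The step drawn here, read from left to right, is a Kemp decarboxylation, in which a 1,2-benzisoxazole-3-carboxylate loses carbon dioxide as the N-O bond breaks, drawn as one step.

Two bonds break as drawn, C3-C8 and N2-O6, and no bond forms. On the product side, C8 and N2 are joined by a triple bond, the negative charge stands on O6, and C3 has left with both its oxygens as carbon dioxide. What is open? Does one of the two bonds go first? How long are they at the saddle point, and where between reactant and product does it lie?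

The reactant has C3-C8 measuring 1.53 Å at the reactant end of the path and N2-O6 measuring 1.40 Å. The saddle point shows lengths of 1.82 Å for C3-C8 and 2.14 Å for N2-O6 at the transition state. For the next questions we fix our terms: by bond order is meant the Wiberg bond order in the IAO basis, by charge the IAO charge, at B3LYP-D3(BJ)/ma-def2-SVP (with p functions on hydrogen). How far has each bond come? C3-C8 has made 47% of its change in bond order at the transition state, and N2-O6 has made 68% of its change in bond order. Read as plain bond orders, the bond order of C3-C8 at the transition state, 0.49, is larger than that of N2-O6, 0.35. The saddle point also carries a bond order of 2.14 for C8-N2 at the transition state. As for the sequence, along the path N2-O6 changes before C3-C8. The path runs in one stage, and the transition state is central.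

Where does the negative charge go? We set a charge of -0.21 e on O6 at the reactant end of the path beside a charge of -0.54 e on O6 at the transition state.

Now, how high is the climb? Unless something else is named, an energy here is an electronic energy at ωB97M-V/def2-TZVP on geometries from B3LYP-D3(BJ)/ma-def2-SVP (with p functions on hydrogen) in a conductor-like polarizable continuum model of acetonitrile and a barrier is counted from the minimum at the reactant end of the path; the geometries were optimised in that medium too. The calculation gives a 30.4 kcal/mol barrier in electronic energy above the minimum at the reactant end of the path at ωB97M-V/def2-TZVP//B3LYP-D3(BJ)/ma-def2-SVP (with p functions on hydrogen) in a conductor-like polarizable continuum model of acetonitrile. What does the medium do to the barrier? Going from the gas phase to a conductor-like polarizable continuum model of acetonitrile at B3LYP-D3(BJ)/ma-def2-SVP (with p functions on hydrogen), both on the geometries optimised in a conductor-like polarizable continuum model of acetonitrile, in electronic energy, raises the barrier, counted from the reactant at its lowest located minimum, by 11.2 kcal/mol. And where does the step end? It closes with a reaction energy of -24.2 kcal/mol in electronic energy between the minima at the two ends of the path at ωB97M-V/def2-TZVP//B3LYP-D3(BJ)/ma-def2-SVP (with p functions on hydrogen) in a conductor-like polarizable continuum model of acetonitrile.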